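The alcohol `CCC[CH2:7][OH:4]` carries at C7 a propyl chain, the hydrogen H7 and the hydroxyl group O4-H4. The carbonyl compound `[O:6]=[C:9](c1ccco1)C(F)(F)F` carries at C9 a trifluoromethyl group, a furan ring and the oxygen O6. Drawn as a whole, the step is `CCC[CH2:7][OH:4].FC(F)(F)[C:9](c1ccco1)=[O:6]>>CCC[CH:7]=[O:4].FC(F)(F)[C@H:9](c1ccco1)[OH:6]`. The step drawn here, read from left to right, is an uncatalysed transfer of two hydrogens from an alcohol to a carbonyl group.

No third molecule stands in the drawing. H7 moves from C7 to C9, and H4 moves from O4 to O6. H7-C9 and H4-O6 form, while H7-C7 and O4-H4 break. In the drawing C7-O4 rises to a double bond, and C9-O6 drops to a single bond.

The forecaster reasoned that the trifluoromethyl group would make C9 unusually ready to take H7. It reasoned that the propyl chain on C7 would give H7 up reluctantly. The forecaster guessed a figure for the barrier from these two ends, with neither metal nor acid to assist. The forecaster assumed that H4 would already lie against O6 in the complex, and it reasoned that this cheap motion would make H4-O6 change before H7-C9. The forecaster judged that the transition state would be central, and it expected the path to run in two stages.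

Attention now turns to the path itself. The setting, unless another is named: electronic energy, B3LYP-D3(BJ)/def2-SVP, the gas phase, with a barrier measured from the complex of the two partners. By bond order is meant the Wiberg bond order in the IAO basis, by charge the IAO charge. The two moving hydrogens H7 and H4 give the place to begin: the point at 3% of the stretch of the path in which the bonds change has an electronic energy at B3LYP-D3(BJ)/def2-SVP in the gas phase of 6.6 kcal/mol above the complex of the two partners, with 2.05 Å for H7-C9 (bond order 0.03), 1.71 Å for H4-O6 (0.09), 1.11 Å for H7-C7 (0.90), 0.97 Å for O4-H4 (0.79).

Where does the transition state lie? The transition state comes at 58% of the stretch of the path in which the bonds change. As to its character, the blind forecast that the transition state would be central holds: judged by how far the bond changes have come at the transition state, 51% on average (under 40% early, over 60% late), the transition state is central; the per cent of the stretch says where it lies on the way, which is another measure. And the four bonds to hydrogen at the saddle? At the transition state, H7-C9, H4-O6, H7-C7 and O4-H4 are about equally far along. Do H4-O6 and H7-C9 change in sequence? The blind forecast that H4-O6 would change before H7-C9 along the path does not hold: along the path H4-O6 and H7-C9 change together. How many stages does the path have? The forecast that the path would run in two stages does not hold: along the path the bonds change in one stage.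

How high is the saddle? The climb comes out as a 31.0 kcal/mol barrier above the complex of the two partners, in electronic energy at ωB97M-V/def2-TZVP//B3LYP-D3(BJ)/def2-SVP in the gas phase. Beside it stands a 25.8 kcal/mol barrier above the complex of the two partners, in electronic energy at B3LYP-D3(BJ)/def2-SVP in the gas phase. The blind forecast of 31.0 kcal/mol for the barrier in electronic energy above the complex of the two partners at B3LYP-D3(BJ)/def2-SVP in the gas phase came out 5.2 kcal/mol too high.

Past the saddle, H7 and H4 are again the atoms to look at: the point at 99% of the stretch of the path in which the bonds change has an electronic energy at B3LYP-D3(BJ)/def2-SVP in the gas phase of 9.4 kcal/mol above the complex of the two partners, with 1.11 Å for H7-C9 (bond order 0.83), 0.98 Å for H4-O6 (0.75), 1.77 Å for H7-C7 (0.07), 1.65 Å for O4-H4 (0.11). The point at 99% of that stretch is not the path's end: its energy stands 14.4 kcal/mol above the minimum at the product end of the path. The calculation gives a reaction energy that comes to -5.0 kcal/mol between the minima at the two ends of the path, in electronic energy at B3LYP-D3(BJ)/def2-SVP in the gas phase.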